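The groups on and next to the reacting atoms can be read off the reaction as drawn: `C/[N+:9]([CH2-:8])=[CH:4]\C#N.C1CC1[CH:5]=[CH2:3]>>C[N:9]1[CH2:8][C@H:5](C2CC2)[CH2:3][C@H:4]1C#N`. As drawn, from left to right, this step is a 1,3-dipolar cycloaddition of an azomethine ylide to an alkene.

The ylide is a chain of three atoms, C8, N9 and C4. C8 is a methylene end with two hydrogens and the formal negative charge. N9, in the middle, bears the formal positive charge and a methyl group. C4 bears one hydrogen and a cyano group, and a double bond joins it to N9 as drawn. The alkene is a unit of two carbons: C3 is a terminal methylene, and C5 carries one hydrogen and a cyclopropyl group. Each end of the ylide meets one end of the alkene. C4-C3 forms between the cyano-bearing carbon and the terminal methylene of the alkene, and C8-C5 forms between the methylene end of the ylide and the cyclopropyl-bearing carbon. C3-C5 and C4-N9 drop to single bonds in the same step. The transition state has the exo shape. New in the product `C[N:9]1[CH2:8][C@H:5](C2CC2)[CH2:3][C@H:4]1C#N` is a five-membered ring of N9, C8, C5, C3 and C4, with no formal charge on any atom: N9 is a tertiary amine nitrogen bearing the methyl group, C4 bears the cyano group and C5 the cyclopropyl group, and C4 and C5 are stereocentres, each with one hydrogen. The three-membered ring and the cyano group appear in it as they stood in the reactants.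

Geometries from B3LYP-D3(BJ)/def2-SVP; on them electronic energies in the gas phase, barriers from the complex of the two partners. From the separated molecules this step's barrier at B3LYP-D3(BJ)/def2-SVP reads 0.4 kcal/mol; they first bind to a complex 5.1 kcal/mol below them, and from that complex the barriers here are counted. Keep basis-set superposition in mind: with a double-zeta basis, partners that sit close use each other's basis functions, so the complex and the saddle point both come out a few kcal/mol too low relative to the separated molecules.

5.5 kcal/mol at B3LYP-D3(BJ)/def2-SVP, 7.1 kcal/mol at ωB97M-V/def2-TZVP: this step's barrier moves by +1.6 kcal/mol between the two. In its class, 308 steps computed alike, the same change comes to +1.5 kcal/mol in the median and to between +0.4 kcal/mol and +2.5 kcal/mol in eight of ten: this step lies inside that span. In eight of ten or more of these steps the class's median, added to the barrier at B3LYP-D3(BJ)/def2-SVP, gave the barrier at ωB97M-V/def2-TZVP to within 1.1 kcal/mol: on a next step of the class computed alike allow for that much. For this step the sum is 7.0 kcal/mol and the barrier at ωB97M-V/def2-TZVP 7.1 kcal/mol: 0.1 kcal/mol apart, within the allowance; without the median added the miss is 1.6 kcal/mol; this step is itself among the 308 steps counted.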